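Faced with `C[C:9](C)=[CH2:1].N=[C:3]=[N:6][NH:7]N>>[H]/N=[C:3](\[N:6]=[N:7]\N)[C:9](C)(C)[CH3:1]`, the forecaster thought of a hetero-ene reaction, with the chain that bears H7 as the ene part and the carbon-carbon double bond as the enophile.

Partner A is `N=[C:3]=[N:6][NH:7]N`, which bears C3, H7, N6 and N7, and partner B is `[CH2:1]=[C:9](C)C`, which bears C1 and C9. The drawing fixes what has to change. H7 sits on N7 and ends on C1. C1-H7 forms, C9-C3 forms and N7-H7 breaks. N6-N7 rises to a double bond, while C3-N6 drops to a single bond and C9-C1 drops to a single bond. The reacting atoms H7, N7, N6, C3, C9 and C1 make a ring of six atoms.

What would drive the step? The forecaster reasoned that the central carbon C3 would be strongly electrophilic. It argued that C1 would be electron-rich and that the two methyl groups on C9 should support positive character. Charge should flow from partner B to partner A as C9-C3 forms, and that polarisation should lower the barrier.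

What would hold it back? A bond to the fully substituted C9 should carry a cost, and the stretching of N7-H7 inside the six-membered array should carry another. The forecaster judged gain against cost and named one figure for the barrier above the complex.

What would the saddle point look like? The forecaster pictured the carbon attack and the hydrogen shift as coupled, with the carbon attack as the electronically driven part. It expected C9-C3 to be long but clearly forming, and it expected N7-H7 to be stretched part of the way toward breaking. It concluded that the heavy atoms and the hydrogen together would make the transition state central.

How long is the new carbon-carbon bond? The calculation has C9-C3 at 1.53 Å at the product end of the path and C9-C3 at 2.20 Å at the transition state. The forecast of 2.15 Å for C9-C3 was 0.05 Å too short, which counts as a hit.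

And the hydrogen on its way across? N7-H7 runs from N7-H7 at 1.03 Å at the reactant end of the path to N7-H7 at 1.21 Å at the transition state. The forecast of 1.25 Å for N7-H7 was 0.04 Å too long, which counts as a hit. On the receiving side the optimised structure has C1-H7 at 1.41 Å, and then comes C1-H7 at 1.10 Å at the product end of the path.

How far have the bonds come at the saddle point? For this question, the charges are IAO charges and the bond orders are of Wiberg's kind, in the IAO basis, at B3LYP-D3(BJ)/def2-SVP. The three bonds that form or break show a C1-H7 bond order of 0.37 at the transition state, a C9-C3 bond order of 0.32 and an N7-H7 bond order of 0.54. Alongside them stand an N6-N7 bond order of 1.26, a C3-N6 bond order of 1.59 and a C9-C1 bond order of 1.39. Counted bond by bond, C1-H7 stands at 37% of its change in bond order, C9-C3 stands at 34% of its change in bond order and N7-H7 stands at 38% of its change in bond order. C1-H7 and C9-C3 are about equally far along at the transition state, and on average the three forming and breaking bonds stand at 36% of their change in bond order at the transition state. Along the path the bonds change in one stage. The blind forecast that the transition state would be central does not hold: the transition state is early.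

What does the climb cost, and what does the step give back? Energies are given in electronic energy at M06-2X/def2-TZVP//B3LYP-D3(BJ)/def2-SVP in the gas phase, unless something else is named, and a barrier is counted from the complex of the two partners. The step as a whole comes to a -38.7 kcal/mol reaction energy in electronic energy between the minima at the two ends of the path at M06-2X/def2-TZVP//B3LYP-D3(BJ)/def2-SVP in the gas phase.

Next the climb, beginning with the reshaping of the partners. The 38.0 kcal/mol of electronic energy to distort partner A, the 14.5 kcal/mol of electronic energy to distort partner B and the electronic interaction energy of -30.7 kcal/mol between them add up to the barrier of 21.8 kcal/mol in electronic energy above the separated molecules at B3LYP-D3(BJ)/def2-SVP in the gas phase. The climb from the complex comes out as a barrier of 34.2 kcal/mol in electronic energy above the complex of the two partners at ωB97M-V/def2-TZVP//B3LYP-D3(BJ)/def2-SVP in the gas phase. The calculation also gives a barrier of 33.5 kcal/mol in electronic energy above the complex of the two partners at M06-2X/def2-TZVP//B3LYP-D3(BJ)/def2-SVP in the gas phase. The blind forecast of 27.0 kcal/mol for the barrier in electronic energy above the complex of the two partners at M06-2X/def2-TZVP//B3LYP-D3(BJ)/def2-SVP in the gas phase was 6.5 kcal/mol too low.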